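The bonds to make and change are read by their atom labels off `C[c:9]1[cH:5][cH:7][nH][c:4]1O>>C[C:9]1=[CH:5][CH:7]2N[C:4]12O`.

A carbon-carbon bond forms, an aromatic carbon-carbon bond becomes a double bond, two aromatic carbon-carbon bonds become single bonds and two aromatic carbon-nitrogen bonds become single bonds: this pattern the step shares with the other members of its class, steps that start from one molecule, all from two public data sets, all recomputed alike. Of a structure only the changing bonds, and which of them have an atom in common, decide on membership; 9 non-hydrogen atoms is the largest member's size.

The reactant is a five-membered aromatic ring of four carbons and one nitrogen, and the nitrogen carries a hydrogen. C4 and C7 are the two carbons bonded to that nitrogen. C4 carries a hydroxyl group, its neighbour C9 a methyl group, and C5 and C7 one hydrogen each. Write the ring with alternating bonds and C4-C9 and C7-C5 are its two double bonds, with C9-C5 the single bond between them. C4-C7 forms across the ring. C4-C9 drops to a single bond, C7-C5 drops to a single bond, and C9-C5 rises to a double bond. The product is bicyclic: a four-membered ring of C4, C9, C5 and C7 shares the new C4-C7 bond with a three-membered ring of C4, C7 and the nitrogen. C4 now bears the hydroxyl group, the nitrogen, C9 and C7, and C7 bears a hydrogen, the nitrogen, C5 and C4. C9 keeps the methyl group and C5 a hydrogen, on the two ends of the new double bond.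

Gas phase, electronic energies, barriers from the minimum at the reactant end of the path; the geometries come from B3LYP-D3(BJ)/def2-SVP. This step's barrier is 99.4 kcal/mol at B3LYP-D3(BJ)/def2-SVP and 96.6 kcal/mol at ωB97M-V/def2-TZVP: it moves by -2.8 kcal/mol. For that change the class's median is -2.7 kcal/mol over 60 steps computed alike; eight of ten lie between -3.5 kcal/mol and -1.8 kcal/mol; this step lies inside that span. What carries over to a next step computed alike is the barrier at B3LYP-D3(BJ)/def2-SVP plus the class's median, with an allowance of 0.9 kcal/mol, as an estimate of the barrier at ωB97M-V/def2-TZVP: in the class itself that held for eight of ten or more of the steps. This step itself: 99.4 kcal/mol at B3LYP-D3(BJ)/def2-SVP against 96.6 kcal/mol at ωB97M-V/def2-TZVP, 2.8 kcal/mol apart; with the median added 96.7 kcal/mol, 0.1 kcal/mol apart: within the allowance. The 60 steps counted include this step.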